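Which bonds have to be made and broken to turn the two molecules on the left of `[N-:3]=[N+:6]=[O:5].C[C:2]#[C:8]c1ccccc1F>>C[c:2]1[o:5][n:6][n:3][c:8]1-c1ccccc1F` into the one molecule on the right, and what stands at the atoms that carry those bonds?

The step drawn here, read from left to right, is a 1,3-dipolar cycloaddition of nitrous oxide to an alkyne.

Two bonds have to be made, O5-C2 and N3-C8, and neither has any counterpart on the reactant side. No bond has to be cut outright in the drawing: what is given up is multiple bonding. On the left, nitrous oxide is an open chain of three atoms, with N6 in the middle, double bonds at O5-N6 and N6-N3, a formal plus charge on N6 and a formal minus charge on N3. Its partner is an alkyne with the triple bond C2-C8. C2 bears a methyl group, and C8 bears a benzene ring with a fluorine on the carbon ortho to the point of attachment. The two new bonds close a five-membered ring of O5, N6, N3, C8 and C2. Written with alternating single and double bonds, this ring has O5-N6 as a single bond and C2-C8 as a double bond. The product carries no formal charges. O5 ends up attached to the methyl-bearing carbon, and N3 to the carbon that bears the fluorinated ring.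

Both reaction energies are taken between the separate, relaxed molecules of the two sides, the reactant side's energy being taken off the product side's; the class is one in which two molecules become one; the level is B3LYP-D3(BJ)/def2-SVP in the gas phase, for geometries and harmonic frequencies too.

A correction of +3.2 kcal/mol leads from this step's reaction energy of -42.0 kcal/mol in electronic energy to -38.8 kcal/mol with zero-point energy.

The correction is a change in zero-point energy, the energy that every vibration keeps even at absolute zero: two molecules end as one, so free motion has turned into further vibrations, and the product side holds more zero-point energy.

Leaving the class aside and counting all 22,029 computed steps in which two molecules become one, none larger than 28 non-hydrogen atoms, the median correction is +4.5 kcal/mol, four in five from +3.4 kcal/mol to +5.6 kcal/mol; a step of an unknown class can go by this: add 4.5 kcal/mol to its electronic reaction energy, give or take 1.1 kcal/mol. That margin comes from the classes counted, most of them cycloadditions, and holds less often outside them.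

Counting this class alone, 56 steps give a median correction of +3.5 kcal/mol, four in five between +3.2 kcal/mol and +3.9 kcal/mol; this step's own correction lies at the lower end of that range.

With the class known, add 3.5 kcal/mol to a further step's electronic reaction energy to get the one with zero-point energy, with a margin of 0.4 kcal/mol, that range's farthest reach from its median; such a margin covers the correction alone and says nothing of how accurate either reaction energy is.

Worked on this step, the rule by the count of molecules gives -37.5 kcal/mol; computed: -38.8 kcal/mol; 1.3 kcal/mol apart, outside the count's margin of 1.1 kcal/mol.

With the class known, -42.0 kcal/mol plus 3.5 kcal/mol comes to -38.5 kcal/mol, which leaves 0.3 kcal/mol to the computed -38.8 kcal/mol, inside the class's margin of 0.4 kcal/mol; of the two the class's rule lands nearer.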